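Which bonds change in this step, and how far does its barrier depend on the kind of calculation?

Start with what the drawing places on the reacting atoms: `[CH:1]#[N+:5][S-:6].[CH2:8]=[O:4]>>[CH:1]1=[N:5][S:6][O:4][CH2:8]1`. C1 bears one hydrogen and is joined to N5, which carries the positive formal charge. S6 stands at the other end of that chain, on N5, and carries the negative formal charge. In the partner, C8 bears two hydrogens and O4 is bonded to C8 alone.

As drawn, from left to right, this step is a 1,3-dipolar cycloaddition of a nitrile sulfide to a carbonyl group.

This way round is one of two ways in which these two partners could add; calculation alone does not settle which way such partners take in an experiment.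

C1-C8 forms between the two carbons, and S6-O4 forms between sulfur and oxygen. C1-N5 drops to a double bond, and C8-O4 drops to a single bond. The new ring of `C1=NSOC1` has five members and no formal charges.

Electronic energies in the gas phase, barriers from the separated molecules; both levels on geometries from B3LYP-D3(BJ)/def2-SVP.

+1.4 kcal/mol: by so much this step's barrier moves from B3LYP-D3(BJ)/def2-SVP, 9.6 kcal/mol, to B3LYP-D3(BJ)/def2-TZVP, 11.0 kcal/mol.

Of its class 52 steps are computed alike: for them that move has a median of +3.3 kcal/mol, and eight of ten lie between +2.4 kcal/mol and +4.2 kcal/mol: this step lies under the lower end of that span.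

Take the barrier at B3LYP-D3(BJ)/def2-SVP of a next step computed alike and add the median of its class; the barrier at B3LYP-D3(BJ)/def2-TZVP should lie within 0.9 kcal/mol of that: for eight of ten or more of the counted steps the allowance was enough.

Taken as it is, this step's barrier at B3LYP-D3(BJ)/def2-SVP misses the one at B3LYP-D3(BJ)/def2-TZVP by 1.4 kcal/mol; the sum with the median is 12.9 kcal/mol, 1.9 kcal/mol the distance left: outside the allowance; here the barrier at B3LYP-D3(BJ)/def2-SVP taken as it is lies nearer than the sum.

None of the 52 steps counted is this step.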